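What does it take for this cation to close its ring, `CC(C)(C)/[CH:4]=[CH:7]/[CH+][C:6](Cl)=[CH2:1]>>CC(C)(C)[C@H:4]1[CH2:1][C+:6](Cl)C=[CH:7]1`?

Start with the bonds. C1-C4 forms, and it is the one new bond in the drawing. C1-C6 drops to a single bond, and C7-C4 drops to a single bond. The step drawn here, read from left to right, is a 4 pi electrocyclic ring closure of a pentadienyl cation.

Now read along the chain of the reactant. It runs from C1 to C6, on to the cationic carbon, then to C7 and C4: five carbons in a row. C4 is joined to C7 and C1 is joined to C6, so the new bond links the two ends of the chain. The ring of the product has five members. The double bond of the product lies between C7 and the carbon that holds the formal positive charge in the reactant, and that charge is drawn on C6 in the product.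

Next, look at what sits on these atoms. C1 is a methylene end with two hydrogens. C6 carries the chlorine. C4 carries one hydrogen and a tert-butyl group. In the product, C4 has four different neighbours, and the drawing gives it one configuration.

That leaves some questions. How close have the two ends come at the saddle point? How much of the two drawn double bonds remains there? Does either end change its charge on the way?

The optimised saddle point has C1-C4 at 2.39 Å at the transition state. The closed ring has C1-C4 at 1.54 Å at the product end of the path. Charges are IAO charges and bond orders are Wiberg bond orders in the IAO basis. The saddle point carries a bond order of 0.28 for C1-C4 at the transition state, alongside a bond order of 1.50 for C1-C6 and a bond order of 1.33 for C7-C4. C1-C4 has covered 22% of the way to its product bond order.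

Now the charges at the two ends. The methylene end shows -0.19 e on C1 at the reactant end of the path and -0.21 e on C1 at the transition state. The carbon bearing the tert-butyl group shows 0.08 e on C4 at the reactant end of the path and 0.05 e on C4 at the transition state.

Where between reactant and product does the saddle point lie? This is an early transition state.

How high is the climb to it? Unless something else is named, an energy here is an electronic energy at B3LYP-D3(BJ)/def2-SVP in the gas phase, and a barrier is counted from the reactant at its lowest located minimum. The climb comes out as a 12.6 kcal/mol barrier in electronic energy above the reactant at its lowest located minimum at B3LYP-D3(BJ)/def2-SVP in the gas phase.

And where does the step end? The calculation closes it with a reaction energy of -15.3 kcal/mol in electronic energy between the separate, relaxed molecules of the two sides at B3LYP-D3(BJ)/def2-SVP in the gas phase.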